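Look at the board with me, and start with what each reacting atom carries. In `C[S:1]c1ccccc1F` you find S1 bonded to a methyl group and to a benzene ring, and that ring has a fluorine on the carbon next to the one that holds S1. In `C1CC1[C:5](=[O:9])[O:4][OH:2]` you find C5 bonded to O9 by a double bond and to O4 by a single bond, and O4 leads on to O2, which carries H2. C5 also carries a carbon ring. Count the atoms of that ring and you get three.

The change as drawn is `C[S:1]c1ccccc1F.C1CC1[C:5](=[O:9])[O:4][OH:2]>>C[S@@:1](c1ccccc1F)=[O:2].C1CC1[C:5]([OH:9])=[O:4]`. As drawn, from left to right, this step is an oxidation of a sulfide or thiophene at sulfur by a peracid.

Now read the bonds off the two sides for yourself. S1-O2 forms, and H2-O9 forms. O2-O4 breaks, and O2-H2 breaks. That makes two bonds that form and two that break: O2 ends on S1, and H2 ends on O9. You also see C5-O9 drop to a single bond, and O4-C5 rise to a double bond. The methyl group, the benzene ring with its fluorine and the carbon ring keep their bonds on both sides. Two matters stay open for you: where on the path the transition state lies, and whether these bonds change together or one after the other.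

Now to the path, with its conventions: energies are given in electronic energy at B3LYP-D3(BJ)/def2-SVP in the gas phase, unless something else is named, and a barrier is counted from the complex of the two partners. By bond order is meant the Wiberg bond order in the IAO basis, by charge the IAO charge.

Watch O2 and its bonds to S1, O4 and H2, and keep an eye on H2-O9 as well. 27% into the stretch of the path in which the bonds change, the electronic energy at B3LYP-D3(BJ)/def2-SVP in the gas phase stands at 12.4 kcal/mol above the complex of the two partners; S1-O2 is 2.25 Å long (bond order 0.33), H2-O9 is 1.71 Å long (0.11), O2-H2 is 0.99 Å long (0.75), O2-O4 is 1.73 Å long (0.63).

Where does the transition state lie? The transition state lies at 39% of the stretch of the path in which the bonds change, and judged by how far the bond changes have come, the transition state is early. How high is it? The computed path has a barrier in electronic energy above the complex of the two partners at B3LYP-D3(BJ)/def2-SVP in the gas phase that comes to 13.3 kcal/mol. Beside it stands a barrier in electronic energy above the complex of the two partners at ωB97M-V/def2-TZVP//B3LYP-D3(BJ)/def2-SVP in the gas phase that comes to 21.8 kcal/mol.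

Which bonds have come further at that saddle point? S1-O2 is further along than H2-O9 at the transition state, and at the transition state, O2-H2 is less advanced than O2-O4.

Do the bonds change together or one after the other? Along the path O2-O4 changes before H2-O9, and along the path S1-O2 changes before O2-H2. Along the path H2-O9 and O2-H2 change together. Along the path the bonds change in one stage.

Where is each bond half changed? O2-O4 is half changed at 39% of the stretch of the path in which the bonds change, and S1-O2 is half changed at 50% of that stretch. For the bonds to H2, H2-O9 is half changed at 89% of that stretch, and O2-H2 is half changed at 90% of that stretch.

Now turn to H2 and its bonds to O2 and O9. 98% into the stretch of the path in which the bonds change, the electronic energy at B3LYP-D3(BJ)/def2-SVP in the gas phase stands at 13.7 kcal/mol below the complex of the two partners; S1-O2 is 1.61 Å long (bond order 1.07), H2-O9 is 1.10 Å long (0.60), O2-H2 is 1.46 Å long (0.25), O2-O4 is 2.33 Å long (0.03). At 98% of that stretch the path is not yet at its end: the energy there lies 28.0 kcal/mol above the minimum at the product end of the path. The calculation gives a reaction energy in electronic energy between the minima at the two ends of the path at B3LYP-D3(BJ)/def2-SVP in the gas phase that comes to -41.7 kcal/mol. The def2-SVP basis is too small for the bonds of oxidised sulfur. This step's reaction energy is better taken from ωB97M-V/def2-TZVP, which on the same geometries gives -50.7 kcal/mol.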